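The forecaster could see the two drawn structures, the bonds that change, the level and the medium. It could see no energy, no length and no bond order. The reactant is `C/C(O)=C(\N)CO` and the product is `C=C(N)C(C)(O)O`; with labels the step reads `C/[C:8](O)=[C:4](\N)[CH2:1][OH:9]>>C[C:8](O)([OH:9])[C:4](N)=[CH2:1]`.

What must happen can be read off the drawing. The hydroxyl oxygen O9 sits on the methylene carbon C1, and C1 is joined to C4, which carries the amino group. C4 is doubly bonded to C8, which carries a methyl group and a hydroxyl group of its own. In the product O9 stands on C8. C1-O9 breaks, C8-O9 forms, C8-C4 drops to a single bond, and C1-C4 rises to a double bond. The reacting atoms C1, C4, C8 and O9 make a ring of four atoms at the transition state.

How high would the barrier be? The forecaster reasoned that a shift through so small a ring should be costly in itself. It thought that the lone pairs of the hydroxyl group could let O9 bind to both end carbons at once, in a somewhat ionic manner. The forecaster argued that the amino group on C4 and the hydroxyl group on C8 would feed electrons into the three-carbon unit, so that the carbons could carry positive character while O9 would come to look like hydroxide (probably a mistake for the amino group, which sits on the middle carbon and cannot share the positive charge by resonance). That help was expected to bring the cost down, while the forecaster judged that the weakening of a strong carbon-oxygen bond and the lack of any surrounding medium would keep it up.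

Where on the path would the saddle point lie? The forecaster assumed that the two ends should differ little in energy, so that the transition state would sit in the middle of the path.

How long would the two partial bonds be? The forecaster expected both to be stretched well beyond a normal single bond, and it thought that the forming bond to the more substituted C8 would be somewhat longer than the breaking bond to the primary C1.

Now the geometry of the optimised saddle point. It carries a single imaginary frequency of 493i cm-1. The forming contact comes out as C8-O9 at 2.28 Å at the transition state, against C8-O9 at 1.42 Å at the product end of the path. On this distance, the blind forecast of 2.10 Å for C8-O9 at the transition state came out 0.18 Å too short.

The breaking bond starts with C1-O9 at 1.43 Å at the reactant end of the path, and the saddle point has C1-O9 at 2.22 Å at the transition state. The forecast of 2.00 Å for C1-O9 came out 0.22 Å too short.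

How far have the bonds come? A word on definitions is needed here: the bond orders are of Wiberg's kind, in the IAO basis and the charges are IAO charges, at B3LYP-D3(BJ)/def2-SVP. By that count C1-O9 stands at 63% of its change in bond order at the transition state, and C8-O9 stands at 30% of its change in bond order. In the carbon frame the saddle point shows a bond order of 1.28 for C8-C4 and a bond order of 1.51 for C1-C4. Over both oxygen bonds, the two forming and breaking bonds have made 46% of their change in bond order on average. As to the place of the saddle point on the path, the blind forecast that the transition state would be central holds: the saddle point is central.

What of the oxygen itself? The computed charges show a charge of -0.54 e on O9 at the reactant end of the path and a charge of -0.79 e on O9 at the transition state. For the carbon that receives it they show a charge of 0.18 e on C8 at the reactant end of the path and a charge of 0.36 e on C8 at the transition state.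

The energy remains, and it needs its convention: unless something else is named, an energy here is an electronic energy at ωB97M-V/def2-TZVP on geometries from B3LYP-D3(BJ)/def2-SVP in the gas phase, and a barrier is counted from the minimum at the reactant end of the path. Between the two ends the calculation finds a -10.2 kcal/mol reaction energy in electronic energy between the minima at the two ends of the path at ωB97M-V/def2-TZVP//B3LYP-D3(BJ)/def2-SVP in the gas phase. At this level the two ends lie further apart in energy than the forecaster assumed. The climb to the four-membered saddle point comes out as a barrier of 64.2 kcal/mol in electronic energy above the minimum at the reactant end of the path at ωB97M-V/def2-TZVP//B3LYP-D3(BJ)/def2-SVP in the gas phase. Set against that number, the blind forecast of 42.0 kcal/mol for the barrier in electronic energy above the minimum at the reactant end of the path at ωB97M-V/def2-TZVP//B3LYP-D3(BJ)/def2-SVP in the gas phase came out 22.2 kcal/mol too low.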